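`C1CC([C:5]2=[CH:8][CH2:2][N:7]=[N:6][CH2:3]2)C1`

Two bonds have to break here, C3-N6 and C2-N7. And which bonds have to be made? None between atoms that are still apart: every other change is a change of order among neighbours. C3-C5 rises to a double bond, and so does C8-C2, while C5-C8 drops to a single bond. N7-N6 rises to a triple bond.

Now read that off the drawings. You start from `[CH:8]1=[C:5](C2CCC2)[CH2:3][N:6]=[N:7][CH2:2]1`, a six-membered ring with a nitrogen-nitrogen double bond in it and a four-membered ring on C5. You end with two molecules, `C=CC(=C)C1CCC1` and `N#N`. Notice that the four-membered ring comes through the step untouched.

The saddle point and the minima on both sides were optimised at B3LYP-D3(BJ)/def2-SVP in the gas phase. Every other level in this case is a single point on those geometries.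

So what is open? How high is the barrier at the geometry's own level? What do the other levels give on those geometries? And how far does each of them stand from the geometry's own level?

One word on the energies before any number: unless something else is named, an energy here is an electronic energy at B3LYP-D3(BJ)/def2-SVP in the gas phase, and a barrier is counted from the reactant at its lowest located minimum. For the loss of nitrogen from this ring, the calculation gives a 10.6 kcal/mol barrier in electronic energy above the reactant at its lowest located minimum at B3LYP-D3(BJ)/def2-SVP in the gas phase. Now keep the name of the basis set and change the name of the functional. That single point gives a 10.9 kcal/mol barrier in electronic energy above the reactant at its lowest located minimum at B3LYP/def2-SVP//B3LYP-D3(BJ)/def2-SVP in the gas phase. Next, keep the name of the functional and change the name of the basis set. Here you get a 9.1 kcal/mol barrier in electronic energy above the reactant at its lowest located minimum at B3LYP-D3(BJ)/def2-TZVP//B3LYP-D3(BJ)/def2-SVP in the gas phase.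

What about the two sides of the reaction, the ring against its two products? Start with a reaction energy in electronic energy between the separate, relaxed molecules of the two sides at B3LYP-D3(BJ)/def2-SVP in the gas phase that comes to -30.5 kcal/mol. Beside it stands a reaction energy in electronic energy between the separate, relaxed molecules of the two sides at B3LYP/def2-SVP//B3LYP-D3(BJ)/def2-SVP in the gas phase that comes to -33.8 kcal/mol. Then comes a reaction energy in electronic energy between the separate, relaxed molecules of the two sides at B3LYP-D3(BJ)/def2-TZVP//B3LYP-D3(BJ)/def2-SVP in the gas phase that comes to -36.4 kcal/mol.

Now set each barrier against the geometry's own level, in the same order as before. Take the change of functional name: going from B3LYP-D3(BJ)/def2-SVP to B3LYP/def2-SVP//B3LYP-D3(BJ)/def2-SVP, in electronic energy in the gas phase, moves the barrier, counted from the reactant at its lowest located minimum, by 0.2 kcal/mol, which counts as about the same. And the change of basis set name? Going from B3LYP-D3(BJ)/def2-SVP to B3LYP-D3(BJ)/def2-TZVP//B3LYP-D3(BJ)/def2-SVP, in electronic energy in the gas phase, lowers the barrier, counted from the reactant at its lowest located minimum, by 1.6 kcal/mol.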